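The reaction as drawn is `C[C:1]1=[CH:9][CH2:11][CH2:3][CH:6]=[C:4]1c1ccoc1.[CH:8]#[CH:2]>>C[c:1]1[cH:9][cH:11][cH:3][cH:6][c:4]1-c1ccoc1.[CH2:8]=[CH2:2]`. The ring of the diene has six atoms. A methyl group stands on C1 and a furan ring on C4, and these two carbons are neighbours, joined by a single bond as drawn. C1 carries a double bond to C9, and C4 carries a double bond to C6. The two methylene carbons of the ring, C11 and C3, are bonded to each other, and neither substituent stands on them. Each of them has a doubly bonded carbon next to it: C9 beside C11, C6 beside C3.

Which bonds must change to get from this diene and the alkyne to the drawn products? H11 leaves C11 and H3 leaves C3, so H11-C11 and C3-H3 break. H11-C8 and H3-C2 form on the two carbons of the alkyne, and C8-C2, drawn triple on the left, is drawn double on the right. The six ring atoms end as a benzene ring, with the methyl group and the furan ring still on C1 and C4. As drawn, from left to right, this step is a transfer of two hydrogens from a cyclohexadiene to an alkyne, drawn as one step.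

How high is the saddle point of this step? Energies are given in electronic energy at ωB97M-V/def2-TZVP//B3LYP-D3(BJ)/def2-SVP in the gas phase and a barrier is counted from the separated molecules, unless something else is named. The calculation finds a 34.3 kcal/mol barrier above the separated molecules, in electronic energy at ωB97M-V/def2-TZVP//B3LYP-D3(BJ)/def2-SVP in the gas phase.

Is that the only number for this same saddle point? Here the structures stay as they are and the energy method alone changes: the barrier in electronic energy above the separated molecules in the gas phase, always with the saddle point and the minima on both sides as optimised at B3LYP-D3(BJ)/def2-SVP, comes to 23.4 kcal/mol at B3LYP-D3(BJ)/def2-SVP, 25.3 kcal/mol at B3LYP-D3(BJ)/6-31G(d), 23.5 kcal/mol at PBE0-D3(BJ)/def2-TZVP, 31.7 kcal/mol at ωB97X-D/def2-TZVP and 34.3 kcal/mol at ωB97M-V/def2-TZVP.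

How does each value stand against the level of the geometry itself? Starting with the basis set of the same functional, in electronic energy in the gas phase, the change from B3LYP-D3(BJ)/def2-SVP to B3LYP-D3(BJ)/6-31G(d)//B3LYP-D3(BJ)/def2-SVP raises the barrier, counted from the separated molecules, by 1.9 kcal/mol. The next comparison concerns a different functional: in electronic energy in the gas phase, the change from B3LYP-D3(BJ)/def2-SVP to PBE0-D3(BJ)/def2-TZVP//B3LYP-D3(BJ)/def2-SVP moves the barrier, counted from the separated molecules, by 0.1 kcal/mol: the two values count as about the same. The third comparison runs the same way: in electronic energy in the gas phase, the change from B3LYP-D3(BJ)/def2-SVP to ωB97X-D/def2-TZVP//B3LYP-D3(BJ)/def2-SVP raises the barrier, counted from the separated molecules, by 8.3 kcal/mol.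

Where does the path end, once both hydrogens have moved and the benzene ring and ethene stand at the far side?

The step has a reaction energy that comes to -50.0 kcal/mol between the minima at the two ends of the path, in electronic energy at ωB97M-V/def2-TZVP//B3LYP-D3(BJ)/def2-SVP in the gas phase. The path shows a reaction energy that comes to -55.3 kcal/mol between the minima at the two ends of the path, in electronic energy at B3LYP-D3(BJ)/def2-SVP in the gas phase.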